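In `CNC(=O)[C@H]1C[C@@H:9]2[CH:2]=[CH:4][C@H:7]1[N:5]=[N:1]2>>CNC(=O)[C@H]1C[CH:9]=[CH:2][CH:4]=[CH:7]1.[N:1]#[N:5]`, a methylamide group, attached through its carbonyl carbon, stands on the ring carbon next to C7, and the ring carbon next to C9 is a methylene with no group on it. The reactant is a six-membered carbon ring whose atoms C9 and C7 are also linked to each other through two nitrogen atoms. C9 and C7 each bear one hydrogen; C9 is bonded to N1, C7 is bonded to N5, and N1 and N5 share a double bond. C9 reaches C7 along two carbon routes: through C2 and C4, which share a double bond, and through the methylene and the amide-bearing carbon. In the one step drawn, C9-N1 and N5-C7 break, and N1-N5 rises to a triple bond in the departing dinitrogen, the second product. In the same step, C9-C2 and C7-C4 each rise to a double bond, and C4-C2 drops to a single bond. What is new in the carbon ring is a pair of adjacent double bonds, and C9 and C7 now bear no nitrogen.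

37 reactions that we have computed ourselves make up a card (the numbers of one class's reactions, counted together) of this reaction's class: each is, as drawn, a retro-Diels-Alder loss of dinitrogen from the bridged adduct of an azine and an alkene or allene; they all start from the adduct of 3-methyl-1,2,4,5-tetrazine, pyridazine or a 1,2,4-triazine, and ethene, a monosubstituted alkene, an (E)-1,2-disubstituted alkene, a 1,1-disubstituted alkene or a cyclopropene; they have 9 to 12 non-hydrogen atoms in all. The setting: electronic energy, ωB97M-V/def2-TZVP//B3LYP-D3(BJ)/def2-SVP, the gas phase; a barrier is measured from the minimum at the reactant end of the path. The card's median barrier is 10.0 kcal/mol, and eight of ten of its barriers lie between 8.8 kcal/mol and 11.4 kcal/mol. The card checks itself: one member is left out and estimated by the median of the rest, and so each in turn; the mean miss is 0.8 kcal/mol, and for 92% of the members the estimate comes within two kcal/mol. The card's estimate for this reaction, made without it, comes to 10.0 kcal/mol. This reaction's calculated barrier is 11.4 kcal/mol. This reaction's barrier falls at the upper edge of the span of eight of ten of the card's barriers, within 0.1 kcal/mol of that end. The estimate stands 1.4 kcal/mol too low, which is larger than the 0.8 kcal/mol that the card errs by on the mean. For the two breaking bonds the card keeps two counts: one of the shorter and one of the longer in each reaction; at the saddle point, the shorter breaking bond (C9-N1 here) measures 1.79 Å to 1.82 Å in eight of ten of the card's reactions, 1.81 Å by the card's estimate and 1.81 Å in the calculation; the longer breaking bond (N5-C7 here) measures 1.81 Å to 1.84 Å in eight of ten of the card's reactions, 1.83 Å by the card's estimate and 1.85 Å in the calculation.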